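Start with the organic partner, a methyl ketone whose chain carries a phenyl group and a coumarin ring. It holds no bond to ruthenium and stands as a separate molecule beside the metal complex. Here is the step: `C[C:5](C[C@H](c1ccccc1)c1cc2ccccc2oc1=O)=[O:1].[RuH:3]<-1<-2<-3<-4<-5<-6([O]CC[NH:4]1C)<-[cH]1[cH]2[c]6([cH]3[cH]4[c]51C(C)C)C>>C[C@@H:5](C[C@H](c1ccccc1)c1cc2ccccc2oc1=O)[OH:1].[Ru:3]1<-2<-3<-4<-5<-6(<-[c]7(C(C)C)[cH]6[cH]5[c]2(C)[cH]3[cH]74)[O]CC[N:4]1C`. The carbonyl carbon is C5 and its oxygen is O1, and C5 carries the methyl group and the chain. Behind both geometries and energies stands OrbMol v2 (a neural network potential). What sits on the metal? The ligands on Ru3 at the start include cymene and an amino alkoxide. The alkoxide forms a ring with Ru3 through its oxygen, a two-carbon link and N4. Ru3 also carries H3, and N4 carries H4 and a methyl group. Which atoms move? By the drawing, C5-H3 and O1-H4 form, and Ru3-H3 and N4-H4 break. The drawing shows a transfer of two hydrogens, one from ruthenium and one from nitrogen, to a carbonyl group. The ketone ends as a secondary alcohol with a new stereocentre at C5, and N4 keeps its methyl group and its bond to Ru3.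

Now you can ask what the drawing leaves open. Does the ketone stay beside the metal? The two drawn molecules lie together as a single complex at the start and at the end. Do H4 and H3 travel in one stage, or does one go ahead? A stop on the way, at an ion pair in which only the hydride has moved, is not ruled out by this method, and it would mean a second saddle point.

What can you say of the shape? Bond lengths at the start and the end are left out, as too few were checked. Turn to the saddle point. C5-H3 measures 1.20 Å at the top of the barrier, and at the top of the barrier Ru3-H3 reads 2.01 Å. N4-H4 is 1.12 Å at the top of the barrier, while at the top of the barrier O1-H4 comes to 1.43 Å. The angle Ru3-H3-C5 measures 148° at the top of the barrier, and the angle N4-H4-O1 measures 172° at the top of the barrier. O1-C5 is 1.34 Å at the top of the barrier, and Ru3-N4 is 2.12 Å at the top of the barrier. Where do the travelling hydrogens stand? The hydride still bridges metal and carbon at the transition state, nearer to carbon, while the proton is on the move.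

And the energies? OrbMol v2 was fitted to ωB97M-V/def2-TZVPD, and a small network taught at that level on similar steps corrected its electronic energies. Electronic energies contain no zero-point energy, and a hydrogen moves in this step. The scale is gas-phase electronic energy, from the starting minimum. The step demands a climb of 13.2 kcal/mol to the saddle point. Only one starting conformer and arrangement of the partners was followed. What of the two ends? End minus start is -0.5 kcal/mol, too little to call one the lower.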